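`[H]/N=[C:6]([C:7](C)=O)/[CH:4]=[N:9]/N`

Four atoms, C7, C6, C4 and N9, form the ring at the saddle point of the step `[H]/N=[C:6]([C:7](C)=O)/[CH:4]=[N:9]/N>>C[C:7](=O)[N:9](N)[CH:4]=[C:6]=N`. Read the two sides against each other. On the left, the carbonyl carbon C7 carries a methyl group and is bonded to C6, and C6 also bears an imine nitrogen and is joined to C4. C4 is double-bonded to N9, which carries an amino group. On the right, the acyl group stands on N9. C7-N9 forms and C7-C6 breaks in the same step, while C6-C4 rises to a double bond and C4-N9 drops to a single bond.

What has to be known before a barrier for this shift means anything? At which level was the saddle point found, and how much of the number belongs to that level? The saddle point and the minima on both sides were optimised at B3LYP-D3(BJ)/def2-SVP, and each of the two further levels is a single point on those same structures. Unless something else is named, an energy here is an electronic energy at B3LYP-D3(BJ)/def2-SVP in the gas phase, and a barrier is counted from the minimum at the reactant end of the path. The step at the level of the optimisation has a 56.4 kcal/mol barrier in electronic energy above the minimum at the reactant end of the path at B3LYP-D3(BJ)/def2-SVP in the gas phase. What do the single points give? The first returns a 57.7 kcal/mol barrier in electronic energy above the minimum at the reactant end of the path at M06-2X/def2-TZVP//B3LYP-D3(BJ)/def2-SVP in the gas phase. The second returns a 57.5 kcal/mol barrier in electronic energy above the minimum at the reactant end of the path at ωB97M-V/def2-TZVP//B3LYP-D3(BJ)/def2-SVP in the gas phase.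

The two ends of the path need the same check. What separates the minima? The optimisation level gives a reaction energy of 10.9 kcal/mol in electronic energy between the minima at the two ends of the path at B3LYP-D3(BJ)/def2-SVP in the gas phase. The first single point brings a reaction energy of 7.1 kcal/mol in electronic energy between the minima at the two ends of the path at M06-2X/def2-TZVP//B3LYP-D3(BJ)/def2-SVP in the gas phase. The second brings a reaction energy of 8.8 kcal/mol in electronic energy between the minima at the two ends of the path at ωB97M-V/def2-TZVP//B3LYP-D3(BJ)/def2-SVP in the gas phase.

One question remains: how large is each shift in the barrier against the level of the optimisation? Going from B3LYP-D3(BJ)/def2-SVP to M06-2X/def2-TZVP//B3LYP-D3(BJ)/def2-SVP, in electronic energy in the gas phase, raises the barrier, counted from the minimum at the reactant end of the path, by 1.3 kcal/mol. For the remaining level, going from B3LYP-D3(BJ)/def2-SVP to ωB97M-V/def2-TZVP//B3LYP-D3(BJ)/def2-SVP, in electronic energy in the gas phase, raises the barrier, counted from the minimum at the reactant end of the path, by 1.1 kcal/mol.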